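`CC(C)[CH2:4][C:6](=O)[N-:7][Cl:3]`

Start with what the drawing itself shows, and ask what can be trusted from it alone. The nitrogen N7 carries a formal negative charge and a chlorine, Cl3. N7 is bonded to the carbonyl carbon C6. C6 also bears the methylene carbon C4, and C4 carries an isopropyl group. The step as drawn is `CC(C)[CH2:4][C:6](=O)[N-:7][Cl:3]>>CC(C)[CH2:4][N:7]=[C:6]=O.[Cl-:3]`.

The step drawn here, read from left to right, is a Hofmann rearrangement of an N-haloamide anion to an isocyanate and a halide ion.

What has to change? C4-C6 breaks, C4-N7 forms, N7-Cl3 breaks, and C6-N7 rises to a double bond. Chlorine ends as a free chloride ion.

What might such a step cost, before any number is known? The forecaster reasoned that the nitrogen lone pair should push chloride out as the carbon-carbon bond gives way. It expected the surrounding medium to ease the transition state by stabilising the departing chloride. The forecaster thought that a primary alkyl carbon without aryl or heteroatom help would migrate less readily than an aryl group. For the far end of the path, the forecaster argued that losing a weak nitrogen-chlorine bond and gaining the isocyanate cumulene should release energy. It also expected the charge to pass from a delocalized amide anion to a well stabilised chloride.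

A number means little until its convention is fixed. Energies are given in electronic energy at ωB97M-V/def2-TZVP//B3LYP-D3(BJ)/ma-def2-SVP (with p functions on hydrogen) in a conductor-like polarizable continuum model of water, unless something else is named, and a barrier is counted from the reactant at its lowest located minimum; the geometries were optimised in that medium too.

So how high is the saddle point? The calculation gives a barrier of 20.7 kcal/mol in electronic energy above the reactant at its lowest located minimum at ωB97M-V/def2-TZVP//B3LYP-D3(BJ)/ma-def2-SVP (with p functions on hydrogen) in a conductor-like polarizable continuum model of water. The blind forecast of 22.0 kcal/mol for the barrier in electronic energy above the reactant at its lowest located minimum at ωB97M-V/def2-TZVP//B3LYP-D3(BJ)/ma-def2-SVP (with p functions on hydrogen) in a conductor-like polarizable continuum model of water lies 1.3 kcal/mol over the calculated value and counts as a hit.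

Is that bare figure the whole answer? A sceptic asks next about vibration. Zero-point energy is the energy of vibration that a molecule keeps even in its lowest vibrational state. With that term included, the saddle point stands at a barrier of 19.1 kcal/mol in electronic energy with zero-point energy above the reactant at its lowest located minimum at ωB97M-V/def2-TZVP//B3LYP-D3(BJ)/ma-def2-SVP (with p functions on hydrogen) in a conductor-like polarizable continuum model of water.

What about thermal energy? The enthalpy count brings a barrier of 19.4 kcal/mol in enthalpy above the reactant at its lowest located minimum at ωB97M-V/def2-TZVP//B3LYP-D3(BJ)/ma-def2-SVP (with p functions on hydrogen) in a conductor-like polarizable continuum model of water.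

Free energy is the next thing to check. The harmonic treatment yields a barrier of 18.5 kcal/mol in free energy (harmonic, 1 atm) above the reactant at its lowest located minimum at ωB97M-V/def2-TZVP//B3LYP-D3(BJ)/ma-def2-SVP (with p functions on hydrogen) in a conductor-like polarizable continuum model of water. Do the low modes need separate care? Their treatment after Grimme yields a barrier of 18.6 kcal/mol in free energy (low modes after Grimme, 1 atm) above the reactant at its lowest located minimum at ωB97M-V/def2-TZVP//B3LYP-D3(BJ)/ma-def2-SVP (with p functions on hydrogen) in a conductor-like polarizable continuum model of water.

The standard state remains to be asked about. On the molar scale, the harmonic treatment has a barrier of 18.5 kcal/mol in free energy (harmonic, 1 M) above the reactant at its lowest located minimum at ωB97M-V/def2-TZVP//B3LYP-D3(BJ)/ma-def2-SVP (with p functions on hydrogen) in a conductor-like polarizable continuum model of water. The low-mode treatment on that scale has a barrier of 18.6 kcal/mol in free energy (low modes after Grimme, 1 M) above the reactant at its lowest located minimum at ωB97M-V/def2-TZVP//B3LYP-D3(BJ)/ma-def2-SVP (with p functions on hydrogen) in a conductor-like polarizable continuum model of water.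

From where is the climb counted? The minimum at the reactant end of the path is a starting point of its own. From there, the calculation has a barrier of 20.7 kcal/mol in electronic energy above the minimum at the reactant end of the path at ωB97M-V/def2-TZVP//B3LYP-D3(BJ)/ma-def2-SVP (with p functions on hydrogen) in a conductor-like polarizable continuum model of water.

Where does the step lead? The path ends at a reaction energy of -38.5 kcal/mol in electronic energy between the minima at the two ends of the path at ωB97M-V/def2-TZVP//B3LYP-D3(BJ)/ma-def2-SVP (with p functions on hydrogen) in a conductor-like polarizable continuum model of water. The same minima show a reaction energy of -45.8 kcal/mol in electronic energy between the minima at the two ends of the path at B3LYP-D3(BJ)/ma-def2-SVP (with p functions on hydrogen) in a conductor-like polarizable continuum model of water. The separate molecules show a reaction energy of -35.3 kcal/mol in electronic energy between the separate, relaxed molecules of the two sides at ωB97M-V/def2-TZVP//B3LYP-D3(BJ)/ma-def2-SVP (with p functions on hydrogen) in a conductor-like polarizable continuum model of water. The blind forecast of -35.0 kcal/mol for the reaction energy in electronic energy between the separate, relaxed molecules of the two sides at ωB97M-V/def2-TZVP//B3LYP-D3(BJ)/ma-def2-SVP (with p functions on hydrogen) in a conductor-like polarizable continuum model of water lies 0.3 kcal/mol over the calculated value and counts as a hit.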